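Look with me at the ring itself, since every bond that changes here lies in it. The reactant `CO[CH:2]1[CH2:4][N:3](C)[CH2:8]1` is a ring of four atoms as drawn: C2, C4, N3 and C8. C2 carries a methoxy group, N3 carries a methyl group, and C4 and C8 are the two methylene members that link them.

What has to happen for the ring to fall apart into two molecules? Read the products. One is `CO[CH:2]=[CH2:8]`, which keeps C2 and C8. The other is `C[N:3]=[CH2:4]`, which keeps N3 and C4. So C2-C4 breaks, and N3-C8 breaks. The two ring bonds that survive are the ones inside the fragments: C2-C8 rises to a double bond, and C4-N3 rises to a double bond. Written out whole, the change is `CO[CH:2]1[CH2:4][N:3](C)[CH2:8]1>>CO[CH:2]=[CH2:8].C[N:3]=[CH2:4]`.

That leaves you with questions the drawing cannot answer. How long are the two breaking bonds at a given place on the way? Where on the path does the saddle point sit? How high is the climb? And does the path pass through one stage or several?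

Before we walk, two conventions. For anything said about how strong a bond is, bond orders are Wiberg bond orders in the IAO basis. For the energies, unless something else is named, an energy here is an electronic energy at B3LYP-D3(BJ)/def2-SVP in the gas phase, and a barrier is counted from the minimum at the reactant end of the path.

Now start at the reactant end and keep your eyes on the two ring bonds opposite each other, C2-C4 and N3-C8. Where do the atoms stand at the opening point I want you to see? In the calculation, 26% into the stretch of the path in which the bonds change, the electronic energy at B3LYP-D3(BJ)/def2-SVP in the gas phase stands at 57.2 kcal/mol above the minimum at the reactant end of the path; C2-C4 is 1.77 Å long (bond order 0.85), N3-C8 is 1.81 Å long (0.84).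

What do you look at next? The same two bonds, and this time ask at which place each of them reaches the midpoint of its change. For the carbon-carbon bond, C2-C4 is half changed at 61% of the stretch of the path in which the bonds change. For the nitrogen-carbon bond, N3-C8 is half changed at 57% of that stretch.

Where is the top of the hill, then? On this path the transition state lies at 67% of that stretch. How does that place count against the progress of the bonds? Judged by how far the bond changes have come, the transition state is late. And the shape of the whole route? The path runs in one stage.

How high is that top? The computed profile has a barrier in electronic energy above the minimum at the reactant end of the path at B3LYP-D3(BJ)/def2-SVP in the gas phase that comes to 88.7 kcal/mol. A second energy on the same geometries yields a barrier in electronic energy above the minimum at the reactant end of the path at ωB97M-V/def2-TZVP//B3LYP-D3(BJ)/def2-SVP in the gas phase that comes to 90.1 kcal/mol.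

Now move past the summit toward the product end. Keep watching the distances across the former ring, from C2 to C4 and from N3 to C8, and note the energy that goes with them. What is there to see of these four atoms close to the end of the stretch? There, 96% into the stretch of the path in which the bonds change, the electronic energy at B3LYP-D3(BJ)/def2-SVP in the gas phase stands at 72.3 kcal/mol above the minimum at the reactant end of the path; C2-C4 is 2.16 Å long (bond order 0.08), N3-C8 is 2.17 Å long (0.03).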